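`COC[N:4]=[N+:1]=[N-:3].C/[CH:7]=[CH:8]/CO`

N4-C8 and N3-C7 are the two bonds I have to make in `COC[N:4]=[N+:1]=[N-:3].C/[CH:7]=[CH:8]/CO>>COC[N:4]1[N:1]=[N:3][C@@H:7](C)[C@@H:8]1CO`. As drawn, from left to right, this step is a 1,3-dipolar cycloaddition of an azide to an alkene. I read the atoms off the drawing. N4 carries the methoxymethyl group. C7 carries the methyl group and C8 carries the hydroxymethyl group. N1 stands between N4 and N3. So the new ring holds N4, N1, N3, C7 and C8. C7-C8 drops to a single bond. N4-N1 drops to a single bond. No bond breaks as drawn.

I go to the saddle point next. There the reacting atoms form a ring of five atoms. The saddle point and the minima on both sides were optimised at B3LYP-D3(BJ)/def2-SVP. Every other level is a single point on those geometries. What happens to the barrier when I leave the level of the geometry? What number stands at each level? And what is the reaction energy at each?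

Unless something else is named, barriers are counted from the separated molecules and given in electronic energy, in the gas phase, at B3LYP-D3(BJ)/def2-SVP. I take the shifts now, one single point at a time, and I leave the two that share a functional for the end. For the first single point, from B3LYP-D3(BJ)/def2-SVP to B3LYP/6-31G(d)//B3LYP-D3(BJ)/def2-SVP the barrier, counted from the separated molecules, rises by 7.7 kcal/mol; both barriers are in electronic energy in the gas phase. For the second, from B3LYP-D3(BJ)/def2-SVP to ωB97X-D/def2-SVP//B3LYP-D3(BJ)/def2-SVP the barrier, counted from the separated molecules, rises by 4.8 kcal/mol; both barriers are in electronic energy in the gas phase. For the third, from B3LYP-D3(BJ)/def2-SVP to ωB97X-D/def2-TZVP//B3LYP-D3(BJ)/def2-SVP the barrier, counted from the separated molecules, rises by 10.4 kcal/mol; both barriers are in electronic energy in the gas phase.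

Now I write down the barriers themselves, in the same sequence. My starting level has a barrier that comes to 8.1 kcal/mol in electronic energy above the separated molecules at B3LYP-D3(BJ)/def2-SVP in the gas phase. The first single point has a barrier that comes to 15.8 kcal/mol in electronic energy above the separated molecules at B3LYP/6-31G(d)//B3LYP-D3(BJ)/def2-SVP in the gas phase. The second has a barrier that comes to 12.9 kcal/mol in electronic energy above the separated molecules at ωB97X-D/def2-SVP//B3LYP-D3(BJ)/def2-SVP in the gas phase. The third has a barrier that comes to 18.5 kcal/mol in electronic energy above the separated molecules at ωB97X-D/def2-TZVP//B3LYP-D3(BJ)/def2-SVP in the gas phase.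

One question remains: what energy separates the two sides of the step? My starting level has a reaction energy that comes to -37.2 kcal/mol in electronic energy between the separate, relaxed molecules of the two sides at B3LYP-D3(BJ)/def2-SVP in the gas phase. The first single point has a reaction energy that comes to -29.8 kcal/mol in electronic energy between the separate, relaxed molecules of the two sides at B3LYP/6-31G(d)//B3LYP-D3(BJ)/def2-SVP in the gas phase. The second has a reaction energy that comes to -43.8 kcal/mol in electronic energy between the separate, relaxed molecules of the two sides at ωB97X-D/def2-SVP//B3LYP-D3(BJ)/def2-SVP in the gas phase. The third has a reaction energy that comes to -35.2 kcal/mol in electronic energy between the separate, relaxed molecules of the two sides at ωB97X-D/def2-TZVP//B3LYP-D3(BJ)/def2-SVP in the gas phase.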